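`CC(=O)C[Se:1]CC(C)=O.C[C:5](=[O:4])[O:3][OH:2]`

Reading this as a synthetic chemist, I start with the selenium. On each side of Se1 stands a methylene group, and each methylene group is joined to a ketone carbonyl with a methyl group at its far end. Se1 bears those two carbons and nothing else. The other partner is a peracid: C5 carries a methyl group, a double bond to O4 and a single bond to O3; O3 is bonded to O2, and O2 bears H2. O2 is the outer atom of the peroxide pair.

Drawn in full, the step is `CC(=O)C[Se:1]CC(C)=O.C[C:5](=[O:4])[O:3][OH:2]>>CC(=O)C[Se:1](CC(C)=O)=[O:2].C[C:5]([OH:4])=[O:3]`

As drawn, from left to right, this step is an oxidation of a selenide to the selenoxide by a peracid.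

Compare the two sides and the changes can be listed. Se1-O2 forms, and H2-O4 forms. O2-H2 breaks, and O2-O3 breaks. Around C5 the drawing swaps its double bond: O3-C5 gains double-bond character and C5-O4 drops to a single bond. One oxygen atom goes over to the selenium, and the hydrogen moves from O2 to O4. The four bonds to follow all involve O2 or H2. What the drawing leaves open is where the top of the climb lies, how high it is, and how the bonds are timed.

For the figures to come, unless something else is named, an energy here is an electronic energy at B3LYP-D3(BJ)/def2-SVP in the gas phase and a barrier is counted from the complex of the two partners. Also, by bond order is meant the Wiberg bond order in the IAO basis.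

Start with O2, the atom that carries H2 and O3 as drawn. 2% of the way along the stretch of the path in which the bonds change, the electronic energy at B3LYP-D3(BJ)/def2-SVP in the gas phase lies 7.0 kcal/mol above the complex of the two partners; Se1-O2 measures 2.64 Å (bond order 0.10), H2-O4 measures 1.81 Å (0.08), O2-H2 measures 0.99 Å (0.75), O2-O3 measures 1.49 Å (0.88).

Where does the transition state lie? The transition state comes at 32% of the stretch of the path in which the bonds change. How high is it? The climb to that point comes out as a barrier of 10.3 kcal/mol in electronic energy above the complex of the two partners at B3LYP-D3(BJ)/def2-SVP in the gas phase. Beside it stands a barrier of 18.4 kcal/mol in electronic energy above the complex of the two partners at ωB97M-V/def2-TZVP//B3LYP-D3(BJ)/def2-SVP in the gas phase.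

Back to the bonds, and to O2-O3 and Se1-O2 in particular, at that same place. 32% of the way along the stretch of the path in which the bonds change, the electronic energy at B3LYP-D3(BJ)/def2-SVP in the gas phase lies 10.3 kcal/mol above the complex of the two partners; Se1-O2 measures 2.35 Å (bond order 0.37), H2-O4 measures 1.73 Å (0.12), O2-H2 measures 1.00 Å (0.74), O2-O3 measures 1.76 Å (0.58). From the point at 32% of that stretch the energy has 50.4 kcal/mol yet to fall to the minimum at the product end of the path. The calculation gives a reaction energy of -40.1 kcal/mol in electronic energy between the minima at the two ends of the path at B3LYP-D3(BJ)/def2-SVP in the gas phase.

How far have the four bonds come at the transition state, taken as a group? At the transition state the four forming and breaking bonds stand, on average, at 21% of their change in bond order; under 40% counts as early and over 60% as late, so it is early; the per cent of the stretch measures something else, the place on the way.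

Do the bonds change together or one after the other? Along the path O2-H2 lags behind O2-O3. Looking at H2 alone, along the path H2-O4 and O2-H2 change together. The path runs in one stage. O2-O3 is half changed at 40% of the stretch of the path in which the bonds change, and O2-H2 is half changed at 91% of that stretch.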